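`CC[N:5]([SiH3:3])[C:1](C)=[O:7]`

Si3-O7 has to form and Si3-N5 has to break in the step drawn as `CC[N:5]([SiH3:3])[C:1](C)=[O:7]>>CC/[N:5]=[C:1](\C)[O:7][SiH3:3]`. Read from the structures, the silyl group leaves N5 and ends on O7, the oxygen of the carbonyl group, while the ethyl group stays on N5 and the methyl group stays on C1. N5-C1 rises to a double bond and C1-O7 drops to a single bond. The step drawn here, read from left to right, is a 1,3-shift of a silyl group from nitrogen to oxygen.

A sceptic wants three things settled before accepting any statement about this step. How high is the saddle point between the two minima? Is that height one number, or does it depend on the kind of energy quoted? And where does the path end, measured against its start? The drawing cannot settle any of these, so a calculation has to supply them.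

Any height needs a stated convention: energies are given in electronic energy at ωB97M-V/def2-TZVP//B3LYP-D3(BJ)/def2-SVP in the gas phase, unless something else is named, and a barrier is counted from the reactant at its lowest located minimum. The calculation assigns the silyl shift a barrier of 11.3 kcal/mol in electronic energy above the reactant at its lowest located minimum at ωB97M-V/def2-TZVP//B3LYP-D3(BJ)/def2-SVP in the gas phase. That figure treats the nuclei as motionless, which raises the first doubt. What does zero-point energy do to it? Counting it, the step has a barrier of 10.8 kcal/mol in electronic energy with zero-point energy above the reactant at its lowest located minimum at ωB97M-V/def2-TZVP//B3LYP-D3(BJ)/def2-SVP in the gas phase. And the thermal contribution, taken as enthalpy? Next comes a barrier of 10.5 kcal/mol in enthalpy above the reactant at its lowest located minimum at ωB97M-V/def2-TZVP//B3LYP-D3(BJ)/def2-SVP in the gas phase.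

Entropy enters only with the free energy, so that kind has to be asked for separately. In the harmonic treatment the same saddle point carries a barrier of 10.5 kcal/mol in free energy (harmonic, 1 atm) above the reactant at its lowest located minimum at ωB97M-V/def2-TZVP//B3LYP-D3(BJ)/def2-SVP in the gas phase. How is a soft vibration to be handled? The treatment of low modes after Grimme gives each vibration an entropy between that of a harmonic oscillator and that of a free rotor, closer to the rotor the softer the vibration, while zero-point energy and enthalpy stay harmonic. Treated this way, the step shows a barrier of 10.9 kcal/mol in free energy (low modes after Grimme, 1 atm) above the reactant at its lowest located minimum at ωB97M-V/def2-TZVP//B3LYP-D3(BJ)/def2-SVP in the gas phase.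

One choice remains open, the standard state: what happens when the reference is a concentration in place of a pressure? The harmonic treatment on that footing brings a barrier of 10.5 kcal/mol in free energy (harmonic, 1 M) above the reactant at its lowest located minimum at ωB97M-V/def2-TZVP//B3LYP-D3(BJ)/def2-SVP in the gas phase. With low modes after Grimme, the same footing brings a barrier of 10.9 kcal/mol in free energy (low modes after Grimme, 1 M) above the reactant at its lowest located minimum at ωB97M-V/def2-TZVP//B3LYP-D3(BJ)/def2-SVP in the gas phase.

Last, how does the product `CC/N=C(\C)O[SiH3]` stand against the reactant `CCN([SiH3])C(C)=O`? The step has a reaction energy of 5.7 kcal/mol in electronic energy between the minima at the two ends of the path at B3LYP-D3(BJ)/def2-SVP in the gas phase. The step shows a reaction energy of 3.9 kcal/mol in electronic energy between the minima at the two ends of the path at ωB97M-V/def2-TZVP//B3LYP-D3(BJ)/def2-SVP in the gas phase.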